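How high is the barrier of the step `CC[c:6]1o[cH:4][cH:1][cH:3]1.COC(=O)C[CH:5]=[O:7]>>CC[C@@:6]12O[C@@H:4]([CH:1]=[CH:3]1)[O:7][C@@H:5]2CC(=O)OC`, and what does each level of theory give for it on the same structures?

The ring in which the bonds change holds six atoms at the saddle point, namely C6, C5, O7, C4, C1 and C3, and the transition state is exo. C6-C5 forms between the ring carbon that bears the ethyl group and the aldehyde carbon. C4-O7 forms between the other carbon next to the ring oxygen and the aldehyde oxygen. C5-O7 drops to a single bond, and so do C6-C3 and C1-C4, while C3-C1 rises to a double bond. The ring oxygen ends up as a bridge between C6 and C4, and the side chain with the ester group stays on C5. As drawn, from left to right, this step is a hetero-Diels-Alder reaction of a diene with a heterodienophile.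

The saddle point and the minima on both sides were optimised at B3LYP-D3(BJ)/def2-SVP, and every other level here is a single point on those structures. How high is the barrier at the level of the structures, and what does each other level give? The level is B3LYP-D3(BJ)/def2-SVP in the gas phase, the energies are given in electronic energy and a barrier is counted from the separated molecules, unless something else is named. The starting value is a 21.6 kcal/mol barrier at B3LYP-D3(BJ)/def2-SVP in the gas phase, in electronic energy, above the separated molecules. Beside it stands a 2.7 kcal/mol reaction energy at B3LYP-D3(BJ)/def2-SVP in the gas phase, in electronic energy, between the separate, relaxed molecules of the two sides.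

What happens when only the basis set is exchanged? The calculation then gives a 20.8 kcal/mol barrier at B3LYP-D3(BJ)/6-31G(d)//B3LYP-D3(BJ)/def2-SVP in the gas phase, in electronic energy, above the separated molecules, along with a 1.5 kcal/mol reaction energy at B3LYP-D3(BJ)/6-31G(d)//B3LYP-D3(BJ)/def2-SVP in the gas phase, in electronic energy, between the separate, relaxed molecules of the two sides. With B3LYP-D3(BJ)/def2-SVP as the reference, B3LYP-D3(BJ)/6-31G(d)//B3LYP-D3(BJ)/def2-SVP moves the barrier, counted from the separated molecules, by no more than 0.8 kcal/mol, in electronic energy in the gas phase: the two values count as about the same.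

The next level has the same functional and basis set with the dispersion term taken out. Here the step has a 30.6 kcal/mol barrier at B3LYP/6-31G(d)//B3LYP-D3(BJ)/def2-SVP in the gas phase, in electronic energy, above the separated molecules, along with an 11.4 kcal/mol reaction energy at B3LYP/6-31G(d)//B3LYP-D3(BJ)/def2-SVP in the gas phase, in electronic energy, between the separate, relaxed molecules of the two sides. With B3LYP-D3(BJ)/def2-SVP as the reference, B3LYP/6-31G(d)//B3LYP-D3(BJ)/def2-SVP gives a barrier, counted from the separated molecules, that is 9.0 kcal/mol higher, in electronic energy in the gas phase.

Three levels remain, each with another functional and another basis set than the level of the structures. The first of them yields a 24.3 kcal/mol barrier at M06-2X/6-311+G(d,p)//B3LYP-D3(BJ)/def2-SVP in the gas phase, in electronic energy, above the separated molecules, and next to it stands a 0.3 kcal/mol reaction energy at M06-2X/6-311+G(d,p)//B3LYP-D3(BJ)/def2-SVP in the gas phase, in electronic energy, between the separate, relaxed molecules of the two sides. With B3LYP-D3(BJ)/def2-SVP as the reference, M06-2X/6-311+G(d,p)//B3LYP-D3(BJ)/def2-SVP gives a barrier, counted from the separated molecules, that is 2.7 kcal/mol higher, in electronic energy in the gas phase.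

The second keeps that basis set under a new functional, and the step now has a 26.2 kcal/mol barrier at ωB97X-D/6-311+G(d,p)//B3LYP-D3(BJ)/def2-SVP in the gas phase, in electronic energy, above the separated molecules, with a 2.9 kcal/mol reaction energy at ωB97X-D/6-311+G(d,p)//B3LYP-D3(BJ)/def2-SVP in the gas phase, in electronic energy, between the separate, relaxed molecules of the two sides. With B3LYP-D3(BJ)/def2-SVP as the reference, ωB97X-D/6-311+G(d,p)//B3LYP-D3(BJ)/def2-SVP gives a barrier, counted from the separated molecules, that is 4.6 kcal/mol higher, in electronic energy in the gas phase.

The last level brings a 24.4 kcal/mol barrier at ωB97M-V/def2-TZVP//B3LYP-D3(BJ)/def2-SVP in the gas phase, in electronic energy, above the separated molecules, with a -0.3 kcal/mol reaction energy at ωB97M-V/def2-TZVP//B3LYP-D3(BJ)/def2-SVP in the gas phase, in electronic energy, between the separate, relaxed molecules of the two sides. With B3LYP-D3(BJ)/def2-SVP as the reference, ωB97M-V/def2-TZVP//B3LYP-D3(BJ)/def2-SVP gives a barrier, counted from the separated molecules, that is 2.8 kcal/mol higher, in electronic energy in the gas phase.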